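Start with the bonds, in two molecules: `O=[C:8]=[C:3](F)F` brings C3 and C8, and `CC(C)C(C)(C)[C:4]#[CH:2]` brings C2 and C4. C8 is the carbonyl carbon and C3 carries the two fluorines. C4 carries the branched alkyl group, with its quaternary carbon attached directly, and C2 carries a hydrogen. Two new carbon-carbon bonds have to form between these four atoms, and nothing is drawn as coming apart completely. C3-C8 drops to a single bond, and the triple bond C4-C2 becomes the double bond of the product. Either way the product holds a four-membered ring with a ketone in it.

The fork is in the pairing. On the substituted carbon to carbonyl carbon path, `O=[C:8]=[C:3](F)F.CC(C)C(C)(C)[C:4]#[CH:2]>>CC(C)C(C)(C)[C:4]1=[CH:2][C:3](F)(F)[C:8]1=O`, C8-C4 forms and C3-C2 forms, and the product is `CC(C)C(C)(C)C1=CC(F)(F)C1=O`: the carbonyl carbon is bonded to the ring carbon with the alkyl group, and the fluorinated carbon to the ring carbon with the hydrogen. On the unsubstituted carbon to carbonyl carbon path, `O=[C:8]=[C:3](F)F.CC(C)C(C)(C)[C:4]#[CH:2]>>CC(C)C(C)(C)[C:4]1=[CH:2][C:8](=O)[C:3]1(F)F`, C8-C2 forms and C3-C4 forms, and the product is `CC(C)C(C)(C)C1=CC(=O)C1(F)F`: now the carbonyl carbon is bonded to the ring carbon with the hydrogen, and the fluorinated carbon to the one with the alkyl group.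

Open questions, for later me: at each transition state, how long are the two new bonds, and which one has come further? How high is each barrier above the separated molecules? Do the two products differ in energy?

Take the substituted carbon to carbonyl carbon path, where the carbonyl carbon meets C4. Its optimised saddle point has lengths of 2.70 Å for C3-C2 and 1.93 Å for C8-C4 at the transition state of the substituted carbon to carbonyl carbon path. For how far a bond has moved, bond orders are Wiberg bond orders in the IAO basis, at B3LYP-D3(BJ)/def2-SVP. On that count, C8-C4 has made 34% of its change in bond order at the transition state of the substituted carbon to carbonyl carbon path, and C3-C2 has made 9% of its change in bond order.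

Then the other pairing, where the carbonyl carbon meets C2, the carbon with the hydrogen. The unsubstituted carbon to carbonyl carbon path has at its saddle point lengths of 2.88 Å for C3-C4 and 1.99 Å for C8-C2 at the transition state of the unsubstituted carbon to carbonyl carbon path. Here C8-C2 has made 32% of its change in bond order, and C3-C4 has made 7% of its change in bond order.

Now the energies. Both paths begin from the same pair of molecules, `O=C=C(F)F` and `C#CC(C)(C)C(C)C`, with one common zero for the two barriers. One convention for what comes next: unless something else is named, barriers are counted from the separated molecules and given in electronic energy, in the gas phase, at ωB97M-V/def2-TZVP//B3LYP-D3(BJ)/def2-SVP. Setting the two paths side by side, from the unsubstituted carbon to carbonyl carbon path to the substituted carbon to carbonyl carbon path the barrier in electronic energy above the separated molecules at ωB97M-V/def2-TZVP//B3LYP-D3(BJ)/def2-SVP in the gas phase goes up by 1.1 kcal/mol, from 4.7 kcal/mol to 5.8 kcal/mol. The unsubstituted carbon to carbonyl carbon path is favoured over the substituted carbon to carbonyl carbon path, of the paths computed.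

Now what sets the two saddle points apart, one question at a time. In the pairing with C8-C4, which of the two new bonds has moved further? C8-C4 is further along than C3-C2 at the transition state of the substituted carbon to carbonyl carbon path. And in the pairing with C8-C2? At the transition state of the unsubstituted carbon to carbonyl carbon path, C3-C4 is less advanced than C8-C2. Where do the saddle points lie between the separated molecules and the ring? The transition state is early in both paths. What about the two products? The reaction energy in electronic energy between the separate, relaxed molecules of the two sides at ωB97M-V/def2-TZVP//B3LYP-D3(BJ)/def2-SVP in the gas phase on the unsubstituted carbon to carbonyl carbon path, -74.6 kcal/mol, and that on the substituted carbon to carbonyl carbon path, -74.2 kcal/mol, are about the same. Final check for my own notes: how far does the gap between the two paths hang on the level? The barrier in electronic energy above the separated molecules at B3LYP-D3(BJ)/def2-SVP in the gas phase on the substituted carbon to carbonyl carbon path, 1.4 kcal/mol, is higher than that on the unsubstituted carbon to carbonyl carbon path, -1.0 kcal/mol.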